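In `CN(C)C(=O)[CH-:2][S@+:6](C)[CH2:5][CH:9]=[CH2:4]>>CN(C)C(=O)[C@H:2]([CH2:4][CH:9]=[CH2:5])[S:6]C`, the bond to be made is C4-C2 and the bond to be broken is C5-S6. As drawn, from left to right, this step is a [2,3]-sigmatropic rearrangement of an allylic sulfonium or ammonium ylide. The reactant `[CH2:4]=[CH:9][CH2:5][S@@+:6](C)[CH-:2]C(=O)N(C)C` carries two opposite formal charges on neighbouring atoms: S6 bears the positive charge and C2 the negative one. S6 holds three carbon substituents: C2, a methyl group and the allylic methylene carbon C5. C2 holds one hydrogen, S6 and the carbonyl carbon of a dimethylamide group. Beyond C5 the allyl unit continues to C9, a carbon with one hydrogen, which is doubly bonded to the terminal methylene carbon C4. The five atoms C2, S6, C5, C9 and C4 lie in one open chain, with C2 and C4 at its two ends, and the molecule contains no ring. S6 is drawn as a stereocentre with a defined configuration. C4-C2 forms between the two ends of that chain, and C5-S6 is lost. C9-C5 rises to a double bond, and C4-C9 drops to a single bond. The methyl group on S6 and the dimethylamide group on C2 are unchanged between the two sides. New in the product `[CH2:5]=[CH:9][CH2:4][C@H:2]([S:6]C)C(=O)N(C)C`, which carries no formal charge, is the stereocentre at C2, drawn with a defined configuration: C2 bears hydrogen, the dimethylamide group, S6 and C4, S6 is a neutral sulfur bonded to C2 and its methyl group, and the terminal methylene carbon is now C5. On geometries from B3LYP-D3(BJ)/def2-SVP throughout: electronic energies in the gas phase, with barriers from the reactant at its lowest located minimum. At B3LYP-D3(BJ)/def2-SVP this step's barrier is 7.4 kcal/mol, at B3LYP-D3(BJ)/def2-TZVP 8.4 kcal/mol: a move by +1.0 kcal/mol. The class's own record, 31 steps computed alike: a median move of +1.7 kcal/mol, eight of ten from -0.1 kcal/mol to +2.3 kcal/mol: this step lies inside that span. For a next step of this class computed alike: add the class's median to the barrier at B3LYP-D3(BJ)/def2-SVP and allow for 1.8 kcal/mol: in eight of ten or more of these steps the sum lay that near the barrier at B3LYP-D3(BJ)/def2-TZVP. For this step too the sum came within the allowance: 9.1 kcal/mol, 0.7 kcal/mol from its barrier at B3LYP-D3(BJ)/def2-TZVP; without the median added the miss is 1.0 kcal/mol; this step is one of the 31 steps counted.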